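Start with the drawing, as anyone at the bench does. In `C=[C:4]([O:2]O)[CH2:9][C:8](=O)O` the alkene carbon C4 carries a hydroperoxy group, attached through O2. Next to C4 stands the methylene carbon C9, and C9 carries C8, the carbon of a carboxylic acid group. The other end of the double bond at C4 is a plain methylene end. The reaction as drawn is `C=[C:4]([O:2]O)[CH2:9][C:8](=O)O>>C=[C:4]=[CH2:9].O=[C:8](O)[O:2]O`.

Now read the two sides against each other. The hydroperoxy group has moved from C4 to C8, with its oxygen O2 still in place as the point of attachment. C8 keeps both of its own oxygens and parts from the carbon chain. In bond terms, C8-O2 forms, C9-C8 breaks and C4-O2 breaks, while C9-C4 rises to a double bond. What remains of the chain is the three-carbon unit `C=C=C` with two adjacent double bonds, and the other product is `O=C(O)OO`.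

The calculation links the two sides through a saddle point at which the reacting atoms form a ring of four atoms: C4, O2, C8 and C9. That saddle point and the minima on both sides were optimised at B3LYP-D3(BJ)/def2-SVP, and every other level here is a single point on those geometries.

How high is the barrier for this reorganisation? What is the reaction energy? And when a paper quotes such a barrier, how far does the number differ from one level to another?

The level is B3LYP-D3(BJ)/def2-SVP in the gas phase and the energies are given in electronic energy, unless something else is named; a barrier is counted from the minimum at the reactant end of the path. The climb to the saddle point comes to a 76.7 kcal/mol barrier in electronic energy above the minimum at the reactant end of the path at B3LYP-D3(BJ)/def2-SVP in the gas phase. The whole change comes with a 26.6 kcal/mol reaction energy in electronic energy between the minima at the two ends of the path at B3LYP-D3(BJ)/def2-SVP in the gas phase.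

The first single point gives a 76.6 kcal/mol barrier in electronic energy above the minimum at the reactant end of the path at B3LYP/def2-SVP//B3LYP-D3(BJ)/def2-SVP in the gas phase. For the two ends of the path it gives a 25.4 kcal/mol reaction energy in electronic energy between the minima at the two ends of the path at B3LYP/def2-SVP//B3LYP-D3(BJ)/def2-SVP in the gas phase. Set against B3LYP-D3(BJ)/def2-SVP, B3LYP/def2-SVP//B3LYP-D3(BJ)/def2-SVP moves the barrier, counted from the minimum at the reactant end of the path, by 0.1 kcal/mol, which counts as about the same, both in electronic energy in the gas phase.

Two single points remain. The first of these gives a 79.5 kcal/mol barrier in electronic energy above the minimum at the reactant end of the path at M06-2X/def2-TZVP//B3LYP-D3(BJ)/def2-SVP in the gas phase. Its figure for the whole change is a 25.6 kcal/mol reaction energy in electronic energy between the minima at the two ends of the path at M06-2X/def2-TZVP//B3LYP-D3(BJ)/def2-SVP in the gas phase. Set against B3LYP-D3(BJ)/def2-SVP, M06-2X/def2-TZVP//B3LYP-D3(BJ)/def2-SVP raises the barrier, counted from the minimum at the reactant end of the path, by 2.8 kcal/mol, both in electronic energy in the gas phase.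

The final single point brings a 77.8 kcal/mol barrier in electronic energy above the minimum at the reactant end of the path at ωB97M-V/def2-TZVP//B3LYP-D3(BJ)/def2-SVP in the gas phase. Beside it stands a 26.0 kcal/mol reaction energy in electronic energy between the minima at the two ends of the path at ωB97M-V/def2-TZVP//B3LYP-D3(BJ)/def2-SVP in the gas phase.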